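Take the drawing to begin with, class: `Fc1cc(F)cc(/[CH:8]=[CH:2]/[CH2:5][B:3]2OCCO2)c1>>Fc1cc(F)cc([C@@H:8]([CH:2]=[CH2:5])[B:3]2OCCO2)c1`. On the left, C8 carries the aryl ring with its two fluorine atoms and is joined by a double bond to C2. C2 is bonded to C5, a methylene carbon that carries B3. You can see that B3 bears two oxygen atoms, tied to each other through the diol ester ring. On the right, B3 stands on C8, and C5 has become a methylene end. The step drawn here, read from left to right, is a 1,3-borotropic shift of an allylboron compound. What must change? B3-C8 forms and B3-C5 breaks, while C5-C2 rises to a double bond and C2-C8 drops to a single bond.

What would you expect from these structures alone? The forecaster pictured B3 partly bonded to C5 and C8 at once in one cyclic transition state, and it expected a path with a single stage. It reasoned that B3-C5 would break and B3-C8 would form in the same motion, with neither running clearly ahead. The forecaster expected a central transition state because a bridged structure should be fairly symmetric. The forecaster reasoned that the oxygen atoms on boron should dampen its electrophilic character and raise the barrier. It expected the fluorinated ring to lower the barrier somewhat.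

Now to the calculation. Barriers are counted from the minimum at the reactant end of the path; unless something else is named they are given in electronic energy, in the gas phase, at B3LYP-D3(BJ)/def2-SVP. The bond orders are of Wiberg's kind, in the IAO basis and the charges are IAO charges. Keep your eye on B3, C8 and C5: 3% into the stretch of the path in which the bonds change, the electronic energy at B3LYP-D3(BJ)/def2-SVP in the gas phase stands at 17.8 kcal/mol above the minimum at the reactant end of the path; B3-C8 is 2.50 Å long (bond order 0.08), B3-C5 is 1.58 Å long (0.91).

How high is the pass? The calculation arrives at a barrier in electronic energy above the minimum at the reactant end of the path at B3LYP-D3(BJ)/def2-SVP in the gas phase that comes to 41.9 kcal/mol. Beside it stands a barrier in electronic energy above the minimum at the reactant end of the path at ωB97M-V/def2-TZVP//B3LYP-D3(BJ)/def2-SVP in the gas phase that comes to 40.4 kcal/mol. The blind forecast of 33.0 kcal/mol for the barrier in electronic energy above the minimum at the reactant end of the path at B3LYP-D3(BJ)/def2-SVP in the gas phase lies 8.9 kcal/mol under the calculated value.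

Where does the transition state lie? The transition state comes at 51% of the stretch of the path in which the bonds change. The blind forecast that the transition state would be central holds: judged by how far the bond changes have come, the transition state is central.

How many stages does the path have? The forecast that the path would run in one stage holds: the path has a single stage.

Do B3-C8 and B3-C5 change together or one after the other? The forecast that the two bonds would change together along the path is left without a verdict here. B3-C8 is half changed at 50% of the stretch of the path in which the bonds change, and B3-C5 is half changed at 48% of that stretch.

Now look again at B3, C8 and C5: 51% into the stretch of the path in which the bonds change, the electronic energy at B3LYP-D3(BJ)/def2-SVP in the gas phase stands at 41.9 kcal/mol above the minimum at the reactant end of the path; B3-C8 is 1.84 Å long (bond order 0.48), B3-C5 is 1.92 Å long (0.43). The point at 51% of that stretch is not the path's end: its energy stands 35.9 kcal/mol above the minimum at the product end of the path. The calculation finds a reaction energy in electronic energy between the minima at the two ends of the path at B3LYP-D3(BJ)/def2-SVP in the gas phase that comes to 6.0 kcal/mol.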